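`C[S@@:9](=[N:7]C(=O)c1ccoc1)[C:4](C)(C)[CH3:5]`

Sulfur S9 carries a methyl group, the nitrogen N7 and the carbon C4; C4 bears two methyl groups besides a third methyl carbon, C5, and H5 is one of the three hydrogens on C5, while N7 bears a carbonyl group joined to a carbon of a furan ring that does not neighbour the ring oxygen. The reaction as drawn is `C[S@@:9](=[N:7]C(=O)c1ccoc1)[C:4](C)(C)[CH3:5]>>C[S:9][NH:7]C(=O)c1ccoc1.C[C:4](C)=[CH2:5]`. The step drawn here, read from left to right, is a syn elimination of a sulfilimine over five centres, the nitrogen taking the beta hydrogen, giving an alkene and a sulfenamide. The left side is a single molecule, the acylated sulfilimine, in which a double bond joins sulfur to nitrogen and S9 is drawn with a defined configuration. The right side holds two molecules. One is the sulfenamide `C[S:9][NH:7]C(=O)c1ccoc1`, where S9 has two neighbours, a methyl carbon and N7, and N7 has three: S9, the carbonyl carbon and the former H5. The other is isobutene, `[CH2:5]=[C:4](C)C`, with C4 as its inner alkene carbon and C5 as its methylene end. The new bond is H5-N7, as H5 passes from C5 to N7. H5-C5 breaks, and C4-S9 breaks. C5-C4 rises to a double bond. The bond between sulfur and nitrogen, drawn double on the left, is drawn single on the right, and S9 bears no configuration mark in the sulfenamide. The two levels differ in how the energy is computed, not in the structures: the geometries are those of B3LYP-D3(BJ)/def2-SVP; the comparison is of electronic energies in the gas phase; a reaction energy is the difference between the separate, relaxed molecules of the two sides. At M06-2X/def2-TZVP this step's reaction energy is 1.1 kcal/mol; at ωB97M-V/def2-TZVP it is 2.7 kcal/mol; that is a shift of +1.6 kcal/mol. Over 95 counted steps of this class, the median shift is +1.0 kcal/mol and eight of ten fall between +0.6 kcal/mol and +1.4 kcal/mol; this step, one of those counted, lies over that span. As to a further step of the class, its reaction energy at M06-2X/def2-TZVP plus 1.0 kcal/mol stands for the one at ωB97M-V/def2-TZVP, usually to within 0.4 kcal/mol (how far that span reaches from its median); that margin is on the change of level alone. Applied to this step, the rule turns 1.1 kcal/mol into 2.1 kcal/mol (plus 1.0 kcal/mol), against 2.7 kcal/mol at ωB97M-V/def2-TZVP, a gap of 0.6 kcal/mol, outside the margin; taken over unchanged, the value at M06-2X/def2-TZVP would lie 1.6 kcal/mol from the one at ωB97M-V/def2-TZVP.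

How often such an estimate holds was counted on some computed cases of the class; for further cases it may hold less often.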